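A: Begin with the bonds. In `[H]/N=C\[C:2](C)=[N:6]/[CH3:4]` the methyl carbon C4 carries H4a and H4b. C4-H4a breaks, C4-H4b breaks, and H4a-H4b forms, so the two hydrogens leave from one and the same carbon as `[H][H]`.

B: What remains of the imine?

A: `[H]/N=C\[C:2](C)=[N+:6]=[CH-:4]`. As drawn, C4 keeps a single hydrogen and a negative formal charge, N6 takes a positive one, and C4-N6 rises to a double bond. C2 stays doubly bonded to N6 in the drawing, with its methyl group and the second imine arm untouched.

B: And the shape at the saddle point?

A: C4, H4a and H4b form a three-membered ring of reacting atoms there. N6 and C2 lie outside that ring, and a changing bond lies outside it as well.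

B: Then the open questions. How high is the climb for pulling two hydrogens off one carbon? How much energy does the charged product cost? And how does the answer depend on the level named with it?

A: We need a convention before any number. The saddle point and the minima on both sides were optimised at B3LYP-D3(BJ)/def2-SVP, and the other levels are single points on those structures. In what follows, unless something else is named, an energy here is an electronic energy at B3LYP-D3(BJ)/def2-SVP in the gas phase, and a barrier is counted from the minimum at the reactant end of the path.

B: The geometry's own level, then.

A: The calculation finds a barrier in electronic energy above the minimum at the reactant end of the path at B3LYP-D3(BJ)/def2-SVP in the gas phase that comes to 77.6 kcal/mol. Across the step it has a reaction energy in electronic energy between the minima at the two ends of the path at B3LYP-D3(BJ)/def2-SVP in the gas phase that comes to 51.7 kcal/mol.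

B: Now the next level by name.

A: There we get a barrier in electronic energy above the minimum at the reactant end of the path at M06-2X/def2-TZVP//B3LYP-D3(BJ)/def2-SVP in the gas phase that comes to 87.3 kcal/mol. As for the shift, set against B3LYP-D3(BJ)/def2-SVP, M06-2X/def2-TZVP//B3LYP-D3(BJ)/def2-SVP raises the barrier, counted from the minimum at the reactant end of the path, by 9.7 kcal/mol, both in electronic energy in the gas phase. The step itself comes with a reaction energy in electronic energy between the minima at the two ends of the path at M06-2X/def2-TZVP//B3LYP-D3(BJ)/def2-SVP in the gas phase that comes to 55.6 kcal/mol.

B: And the third level?

A: Its single points yield a barrier in electronic energy above the minimum at the reactant end of the path at ωB97M-V/def2-TZVP//B3LYP-D3(BJ)/def2-SVP in the gas phase that comes to 86.9 kcal/mol. For the products it has a reaction energy in electronic energy between the minima at the two ends of the path at ωB97M-V/def2-TZVP//B3LYP-D3(BJ)/def2-SVP in the gas phase that comes to 58.0 kcal/mol.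

B: What is its shift against the level of the geometry?

A: Set against B3LYP-D3(BJ)/def2-SVP, ωB97M-V/def2-TZVP//B3LYP-D3(BJ)/def2-SVP raises the barrier, counted from the minimum at the reactant end of the path, by 9.3 kcal/mol, both in electronic energy in the gas phase.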